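In the step `C1N2C[C@H:4]2[C@H:1]1[OH:6]>>C(N1C[CH2:4]1)[CH:1]=[O:6]`, C1 carries a hydroxyl group, a hydrogen and a methylene group, while C4 carries the ring nitrogen, a hydrogen and a second methylene group, and C1 and C4 are bonded to each other. Steps of two public data sets, computed anew, with the same pattern of forming, breaking and order-changing bonds between the same elements make up its class. The reactant is a bicyclic amino alcohol with five ring atoms: C1, C4, the nitrogen and the two methylene carbons. The nitrogen and C4 are shared by two rings, which are joined through the bond between them. A three-membered aziridine ring is closed by the methylene carbon bonded to C4. A four-membered azetidine ring is closed by C1 and the methylene carbon bonded to C1. The nitrogen is bonded to three carbons and bears no hydrogen, and both C1 and C4 are stereocentres as drawn. The hydroxyl group consists of O6 and H6. In the step, O6-H6 breaks and C4-H6 forms, so H6 passes from the oxygen to C4. C1-C4 breaks, which opens the azetidine ring, and O6-C1 rises to a double bond. The bonds of the aziridine ring stay as drawn. At the saddle point the reacting atoms C1, C4, H6 and O6 form a ring of four atoms. The product is an aldehyde: the new group is the aldehyde at C1, with its double bond to O6, joined through a methylene group to the ring nitrogen. C4 has become a methylene carbon of the aziridine ring, with the former H6 as its new hydrogen, and the two stereocentres are gone. Both barriers are electronic energies in the gas phase, counted from the minimum at the reactant end of the path, on geometries from B3LYP-D3(BJ)/def2-SVP. This step's barrier reads 72.9 kcal/mol at B3LYP/def2-SVP and 72.6 kcal/mol at B3LYP-D3(BJ)/def2-SVP, a move by -0.3 kcal/mol. For that change the class's median is 0.0 kcal/mol over 194 steps computed alike; eight of ten lie between -0.4 kcal/mol and +0.4 kcal/mol; this step lies inside that span. The class's median move, 0.0 kcal/mol, is small: what counts on a next step of this class computed alike is the allowance: the barrier at B3LYP/def2-SVP with the median added came within 0.4 kcal/mol of the barrier at B3LYP-D3(BJ)/def2-SVP in eight of ten or more of these steps. This step's own sum, 72.9 kcal/mol, misses its barrier at B3LYP-D3(BJ)/def2-SVP by 0.3 kcal/mol: within the allowance; taken as it is, the barrier at B3LYP/def2-SVP misses that at B3LYP-D3(BJ)/def2-SVP by 0.3 kcal/mol; this step is one of the 194 steps counted.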